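What could the forecaster see, and what was hidden? Visible were the two drawn structures, `[H]/N=[C:6](\C)[CH2:7]/[CH:9]=[NH+:3]\[CH2-:5]` and `[H]/N=[C:6](\C)[CH2:5][NH:3][CH:9]=[CH2:7]`, the list of bonds that change, and the method. Hidden was every energy, every distance and every bond order.

The drawings alone say this. C5 is a methylene end with a formal negative charge, bonded to N3, which bears the formal positive charge and is doubly bonded to C9. C9 is joined to the methylene carbon C7, and C7 to the imine carbon C6, which also carries a methyl group. In the product C5-C6 forms and C6-C7 breaks. The imine carbon with its methyl group has moved from C7 to C5, and no formal charge is left.

From this the forecaster reasoned that C5 would attack C6 as a nucleophile, and that C7 would leave as a carbanion taken up at once by the neighbouring iminium unit. It reasoned that the loss of the separated charges should make the step strongly downhill. The forecaster argued that the two reacting carbons would already sit close to each other, so it expected a transition state early on the path and a barrier that would be easy to cross. The forecaster pictured C5 and C6 as still widely separated at the saddle point, and it expected C6-C7 to be stretched only slightly beyond an ordinary single bond.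

What has to be known to test the geometry? The distance between the two carbons that are to be joined comes up for inspection now. The optimised saddle point has a C5-C6 distance of 1.91 Å at the transition state, to be set beside a C5-C6 distance of 1.53 Å at the product end of the path. On that separation, the blind forecast of 2.25 Å for C5-C6 at the transition state came out 0.34 Å too long. The next question is how long the departing bond has become. The path starts with a C6-C7 distance of 1.53 Å at the reactant end of the path, and the saddle point shows a C6-C7 distance of 1.63 Å at the transition state. The forecast of 1.62 Å for C6-C7 came out 0.01 Å too short, which counts as a hit.

Distances say where the atoms stand; how much bonding has shifted needs another measure. A definition is due here: by bond order is meant the Wiberg bond order in the IAO basis, by charge the IAO charge, at B3LYP-D3(BJ)/def2-SVP. On this measure C5-C6 has covered 55% of the way to its product bond order at the transition state, while C6-C7 has covered 14% of the way to its product bond order. A single figure for both is also available: on average the two forming and breaking bonds stand at 35% of their change in bond order. As to the place of the saddle point on the path, the blind forecast that the transition state would be early holds: this is an early transition state.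

What remains is the height of the climb, and that needs a convention: barriers are counted from the minimum at the reactant end of the path; unless something else is named they are given in electronic energy, in the gas phase, at ωB97M-V/def2-TZVP//B3LYP-D3(BJ)/def2-SVP. For the whole step the calculation finds a -32.2 kcal/mol reaction energy in electronic energy between the minima at the two ends of the path at ωB97M-V/def2-TZVP//B3LYP-D3(BJ)/def2-SVP in the gas phase. The saddle point itself stands for a barrier of 23.6 kcal/mol in electronic energy above the minimum at the reactant end of the path at ωB97M-V/def2-TZVP//B3LYP-D3(BJ)/def2-SVP in the gas phase. Regarding this height, the blind forecast of 10.0 kcal/mol for the barrier in electronic energy above the minimum at the reactant end of the path at ωB97M-V/def2-TZVP//B3LYP-D3(BJ)/def2-SVP in the gas phase came out 13.6 kcal/mol too low.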